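The bonds to make in `O=C1CC[N+:9](=[CH2:3])[N-:7]1.C[C:6](CO)=[CH2:2]>>C[C@:6]1(CO)[CH2:3][N:9]2CCC(=O)[N:7]2[CH2:2]1` are C3-C6 and N7-C2. As drawn, from left to right, this step is a 1,3-dipolar cycloaddition of an azomethine imine to an alkene. The ring compound `[CH2:3]=[N+:9]1CCC(=O)[N-:7]1` is a five-membered ring holding a carbonyl group, two methylene groups and two adjacent nitrogens. N9 carries the positive charge and a double bond out of the ring to the methylene carbon C3. N7 carries the negative charge and stands between N9 and the carbonyl carbon. The alkene `[CH2:2]=[C:6](C)CO` has a methyl group and a hydroxymethyl group on C6, and its other end, C2, is a plain methylene. In the step, C3-N9 drops to a single bond and C6-C2 drops to a single bond. New in `C[C@:6]1(CO)[CH2:3][N:9]2CCC(=O)[N:7]2[CH2:2]1` is a five-membered ring of C6, C3, N9, N7 and C2, fused to the old ring through the two nitrogens. Both formal charges are gone, C3 and C2 are ring methylene groups, and C6 is a quaternary stereocentre bearing the methyl group, the hydroxymethyl group, C3 and C2. Both barriers are electronic energies in the gas phase, counted from the separated molecules, on geometries from B3LYP-D3(BJ)/def2-SVP. 14.4 kcal/mol at M06-2X/def2-TZVP, 13.3 kcal/mol at ωB97M-V/def2-TZVP: this step's barrier moves by -1.1 kcal/mol between the two. Computed alike, 339 steps of its class show a median move of -0.7 kcal/mol; eight of ten moves range from -1.2 kcal/mol to -0.1 kcal/mol: this step lies inside that span. The ωB97M-V/def2-TZVP barrier of a next step computed alike is estimated from its M06-2X/def2-TZVP barrier by adding the class's median, and 0.6 kcal/mol is the allowance: the sum lay that near in eight of ten or more of the steps counted. If nothing is added, this step's barrier at M06-2X/def2-TZVP is 1.1 kcal/mol off the one at ωB97M-V/def2-TZVP; the sum comes to 13.7 kcal/mol with the median, 0.4 kcal/mol away: within the allowance. The 339 steps counted include this step.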